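`Fc1ccccc1[C:2]#[N+:6][S-:9].FC(F)[C:3]#[CH:1]`

Two bonds have to be made: C2-C1 forms and S9-C3 forms. Nothing comes apart in this step. C2-N6 and C1-C3 are each drawn as triple bonds in the starting materials, and each ends up as a bond of the new ring, one order down.

Now for what goes in. One reactant is `Fc1ccccc1C#[N+][S-]`, and with its labels it reads `Fc1ccccc1[C:2]#[N+:6][S-:9]`. It has an open chain of three reacting atoms. C2 is triply bonded to N6, N6 carries a positive charge and is bonded to S9, and S9 carries a negative charge. On its other side C2 holds a benzene ring, and that ring has a fluorine on the carbon next to the one attached to C2.

The other reactant is the alkyne `C#CC(F)F`, labelled `FC(F)[C:3]#[CH:1]`. C1 is the end carbon of the alkyne and carries a hydrogen. C3 is the inner alkyne carbon and carries the difluoromethyl group, a single carbon with two fluorines and one hydrogen on it.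

The product is `Fc1ccccc1-c1cc(C(F)F)sn1`, an isothiazole: a five-membered ring holding one sulfur, one nitrogen and three carbons. Its labels read `Fc1ccccc1-[c:2]1[n:6][s:9][c:3](C(F)F)[cH:1]1`. Walking round the ring from C2, you pass N6, S9, C3 and C1, then arrive back at C2. The fluorinated benzene ring stays on C2, which has N6 and C1 as its ring neighbours. The difluoromethyl group stays on C3, which has S9 and C1 as its ring neighbours. C1 keeps its hydrogen and sits between the two carbons that bear these groups. As drawn, all three fluorines stay where they were.

As drawn, this reaction is a 1,3-dipolar cycloaddition of a nitrile sulfide to an alkyne; a card of that class is counted over 41 such reactions that we have computed ourselves, each with a path that joins its two ends; all of them are computed here along the path that bonds the substituted carbon of the alkyne to the sulfur end of the dipole, and pair a nitrile sulfide with a terminal alkyne. Energies are electronic energies at ωB97M-V/def2-TZVP//B3LYP-D3(BJ)/def2-SVP in the gas phase; a barrier counts from the separated molecules. On the card the middle eight tenths of the barriers run from 5.6 kcal/mol to 11.5 kcal/mol, around a median of 8.4 kcal/mol. How far such an estimate carries, the members show: left out in turn and given the median of the others, they are missed by 1.9 kcal/mol on the mean; for 44% of them the estimate lies within two kcal/mol. The card's estimate for this reaction, made without it, comes to 8.5 kcal/mol. Its calculated barrier is 8.3 kcal/mol. Against the card's middle eight tenths this barrier lies inside the span. At 0.2 kcal/mol too high, the estimate's miss is smaller than the card's mean error of 1.9 kcal/mol. At the saddle point, C2-C1: between 2.16 Å and 2.36 Å in eight of ten of the card's reactions, 2.24 Å by the card's estimate, 2.30 Å in the calculation; S9-C3: between 2.71 Å and 3.32 Å in eight of ten of the card's reactions, 2.85 Å by the card's estimate, 2.74 Å in the calculation. Judged by how far the bond changes have come, the transition state is early.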